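`F[C:4]1=[CH:1][CH2:7][N:8]=[N:2][C@H:3]1c1ccccc1>>F/[C:4]([CH:1]=[CH2:7])=[CH:3]\c1ccccc1.[N:8]#[N:2]`

`COC[C:4]1=[CH:1][CH2:7][N:8]=[N:2][C@H:3]1c1ccccc1>>COC/[C:4]([CH:1]=[CH2:7])=[CH:3]\c1ccccc1.[N:8]#[N:2]`

The pair shown is made of two reactions of a single class: from left to right as drawn, a retro-Diels-Alder loss of dinitrogen from a 3,6-dihydropyridazine to a diene each time.

Same in both: the left-hand side is one molecule, a six-membered ring running C3, C4, C1, C7, N8, N2 and back to C3, with a phenyl ring on C3, and the right-hand side is two molecules, an open-chain diene and dinitrogen. Bond changes, for the fluoro member and the methoxymethyl member alike: two bonds break, C7-N8 and C3-N2. The ring is open on the right, and N8 and N2 stand there as dinitrogen. N2-N8 rises to a triple bond. C7-C1 rises to a double bond, C4-C3 rises to a double bond, and C1-C4 drops to a single bond. The diene chain on the right reads C7, C1, C4, C3, with C7 as a methylene end and the phenyl-bearing C3 at the other end.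

The one changed group is on C4: a fluorine atom in the fluoro member, a methoxymethyl group in the methoxymethyl member, bound through its methylene carbon, with its oxygen and methyl beyond that carbon. On the left C4 is a ring carbon between C1 and C3; on the right it is an inner carbon of the diene between those same two atoms. On each side the group stands on an atom of both C1-C4 and C4-C3, next to C3, which loses its bond to nitrogen, and two bonds away from C7, which loses the other.

Reaction energies are ranked with their signs, the more negative being the lower, and not ranked at 1.0 kcal/mol or less apart; at neither level is a structure relaxed again: reactants and products stand as optimised at B3LYP-D3(BJ)/def2-SVP; one definition serves both members: right-hand side less left-hand side, taken between the separate, relaxed molecules of the two sides; gas phase and electronic energy are common to the four reaction energies.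

The reaction energies at B3LYP-D3(BJ)/def2-SVP are -39.6 kcal/mol (the fluoro member) and -33.5 kcal/mol (the methoxymethyl member); the fluoro member's reaction energy is the lower of the two, by 6.1 kcal/mol.

At B3LYP-D3(BJ)/def2-TZVP the fluoro member shows a reaction energy of -44.7 kcal/mol, the methoxymethyl member one of -39.6 kcal/mol; the difference comes to 5.1 kcal/mol, and the lower value belongs to the fluoro member.

The methoxymethyl member's reaction energy less the fluoro member's equals the energy of an exchange on paper, in which the methoxymethyl member's reaction runs forwards and the fluoro member's backwards.

The step from B3LYP-D3(BJ)/def2-SVP to B3LYP-D3(BJ)/def2-TZVP changes the reaction energy of the fluoro member by -5.1 kcal/mol and that of the methoxymethyl member by -6.1 kcal/mol; the difference was +6.1 kcal/mol and becomes +5.1 kcal/mol: a change of 1.0 kcal/mol.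

For this class the count runs over 315 pairs, which draw on 253 reactions: signs aside, the median is 6.1 kcal/mol for a reaction energy's shift and 0.3 kcal/mol for a difference's change, and 0.7 kcal/mol bounds the change in eight pairs out of ten; ranking is possible at B3LYP-D3(BJ)/def2-SVP for 240 pairs: at B3LYP-D3(BJ)/def2-TZVP the ranking comes out the same in 224, opposite in none, too close to call in 16; this pair is part of that count.

If the pair is a new one of this class, the difference at B3LYP-D3(BJ)/def2-SVP is kept as the estimate at B3LYP-D3(BJ)/def2-TZVP, with 0.7 kcal/mol either way covering eight cases out of ten; the lower member stays the lower in 224 of 240 pairs that can be ranked; single reaction energies are shifted at least twice as much, 6.1 kcal/mol against 0.3 kcal/mol in the median; whether either level is right in itself, these counts do not say.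

Carried over unchanged, this pair's difference would be off by 1.0 kcal/mol, outside the 0.7 kcal/mol allowed; and the fluoro member keeps the lower reaction energy from B3LYP-D3(BJ)/def2-SVP to B3LYP-D3(BJ)/def2-TZVP.

How often such an estimate holds was counted on some computed cases of the class; for further cases it may hold less often.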